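Groups at the reacting atoms, as read off `C[C:2]1=[C:1](Br)[C@@H:10]2[O:5][C:6](=O)[C@@:3]1(C(F)(F)F)[CH:7]=[CH:11]2>>O=[C:6]=[O:5].C[c:2]1[c:3](C(F)(F)F)[cH:7][cH:11][cH:10][c:1]1Br`: C3 carries the trifluoromethyl group, C2 beside it a methyl group, C1 a bromine, and C10 one hydrogen plus the ring oxygen O5. As drawn, from left to right, this step is a retro-Diels-Alder loss of carbon dioxide from the bicyclic adduct of a 2-pyrone and an alkyne.

Now the skeleton of the reactant. C3 and C10 are the two bridgeheads, and three bridges join them. One bridge is C2 and C1, with a double bond between them, and these two carbons hold the methyl group and the bromine. A second bridge is C7 and C11, also joined by a double bond, each of these carbons with one hydrogen. The third is the lactone bridge: C6, a carbonyl carbon bound to C3, and O5, bound to C10. Any two bridges plus the bridgeheads make a six-membered ring, which gives the molecule three such rings.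

One molecule stands on the left, two on the right. The lactone bridge leaves as carbon dioxide: C3-C6 breaks and C10-O5 breaks. No new bond between separate atoms appears anywhere in the drawing; every other change is one of bond order. In the departing fragment, O5-C6 rises to a double bond, which leaves C6 with two double bonds to oxygen. In the carbon ring, C3-C7, C3-C2, C11-C10 and C10-C1, all single as drawn in the reactant, gain double-bond character, while C7-C11 and C2-C1 drop from double bonds to ring bonds of the new benzene ring.

That benzene ring is what is new on the right. It carries bromine on C1, methyl on C2 and the trifluoromethyl group on C3, three neighbouring positions, and hydrogen on C7, C11 and C10.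

Both barriers count from the reactant at its lowest located minimum, at B3LYP-D3(BJ)/def2-SVP, with geometries and harmonic frequencies of that level, as an ideal gas at 298.15 K and 1 atm; in this class one molecule passes through the saddle point. Added here are the changes in zero-point energy and thermal enthalpy and the entropy term, which is minus the temperature times the change in entropy. The barrier goes from 15.9 kcal/mol in electronic energy to 13.9 kcal/mol in free energy: by -2.0 kcal/mol. One molecule keeps its translation and nearly all its rotation: the entropy term alone comes to -0.3 kcal/mol. Over 163 counted reactions of the class: a median of -1.9 kcal/mol, -2.2 kcal/mol to -1.5 kcal/mol for four in five; here it lies inside that range. Taking 1.9 kcal/mol off the electronic barrier of each of these reactions gave the one in free energy to within 0.4 kcal/mol in at least four cases in five: the margin to keep. 15.9 kcal/mol less 1.9 kcal/mol leaves 14.0 kcal/mol; computed: 13.9 kcal/mol; the gap, 0.1 kcal/mol, lies inside the margin.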